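Question: for the rearrangement `C[C:3](=O)[C@H:8]1C[NH:2][C:9]1=O>>C[C:3](=O)[NH:2]C[CH:8]=[C:9]=O`, what did a forecast made from the structures alone say about the barrier, the changing bonds and the position of the transition state, and what does the calculation return for each item?

The forecaster could see the two drawn structures, the bonds that change, and the method to be used. It could see no energy, no optimised geometry and no bond order. The reactant `C[C:3](=O)[C@H:8]1C[NH:2][C:9]1=O` is a four-membered lactam ring. Its ring carbon C8 carries an acetyl group whose carbonyl carbon is C3, and C8 is also joined to the ring carbonyl carbon C9. The ring nitrogen N2 is bonded to C9. In the product `C[C:3](=O)[NH:2]C[CH:8]=[C:9]=O` the acetyl group stands on nitrogen, and C8 and C9 are the two carbons of a ketene end. As drawn, N2-C3 forms, C8-C3 breaks, N2-C9 breaks, and C8-C9 rises to a double bond.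

The forecaster reasoned that the lone pair on the ring nitrogen is only partly tied up in the amide, so that N2 should be able to attack the nearby ketone carbon C3. It thought that the electrons left on C8 by the departing acetyl group would flow into the growing ketene as the ring amide bond gives way. Opening the small ring was expected to help. In the forecaster's view the cost of making a ketene and of giving up an amide bond would work against it. The forecaster argued that reorganising three bonds in one motion should make the climb costly, and its barrier was guessed on that ground. For the geometry it expected the new bond from nitrogen to the carbonyl carbon to be largely made, and it expected the carbon-carbon bond to be stretched but still present. The transition state was expected to lie in the middle of the path.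

Now the calculation, geometry to begin with. The reacting atoms form a ring of four atoms at the saddle point. The acyl transfer starts from C8-C3 at 1.52 Å at the reactant end of the path, while the forming bond ends as N2-C3 at 1.37 Å at the product end of the path. At the saddle point the optimised structure has N2-C3 at 1.86 Å at the transition state. On this distance, the forecast of 1.75 Å for N2-C3 came out 0.11 Å too short, which counts as a hit. The bond that releases the acetyl group appears as C8-C3 at 2.21 Å. The forecast of 2.05 Å for C8-C3 came out 0.16 Å too short. The ring amide bond goes from N2-C9 at 1.36 Å at the reactant end of the path to N2-C9 at 1.55 Å at the transition state.

How far has each bond come? A note on definitions: the bond orders are of Wiberg's kind, in the IAO basis and the charges are IAO charges, at B3LYP-D3(BJ)/def2-SVP. By this measure N2-C3 has covered 39% of the way to its product bond order at the transition state, and C8-C3 has covered 63% of the way to its product bond order. In bond order, N2-C3 is thus less far along than the largely made bond that the forecaster expected. For the amide bond, N2-C9 has covered 35% of the way to its product bond order. The ketene carbons show a bond order of 1.20 for C8-C9. Over the whole set, the three forming and breaking bonds have made 46% of their change in bond order on average, and the analysis returns a synchronicity of 0.81 at the transition state. As to where the saddle point lies along the path, the blind forecast that the transition state would be central holds: this is a central transition state.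

What remains is the height of the climb. For the energies, the level is ωB97M-V/def2-TZVP//B3LYP-D3(BJ)/def2-SVP in the gas phase and the energies are given in electronic energy, unless something else is named; a barrier is counted from the minimum at the reactant end of the path. The two end points are separated by a reaction energy of 5.9 kcal/mol in electronic energy between the minima at the two ends of the path at ωB97M-V/def2-TZVP//B3LYP-D3(BJ)/def2-SVP in the gas phase. The calculation gives a barrier in electronic energy above the minimum at the reactant end of the path at ωB97M-V/def2-TZVP//B3LYP-D3(BJ)/def2-SVP in the gas phase that comes to 68.2 kcal/mol. Against that value, the blind forecast of 43.0 kcal/mol for the barrier in electronic energy above the minimum at the reactant end of the path at ωB97M-V/def2-TZVP//B3LYP-D3(BJ)/def2-SVP in the gas phase came out 25.2 kcal/mol too low.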